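`N#CC/[CH:5]=[CH:7]/[CH2:3][B:4](Cl)Cl>>N#CC[C@H:5]([CH:7]=[CH2:3])[B:4](Cl)Cl`

`N#Cc1cccc(/[CH:5]=[CH:7]/[CH2:3][B:4](Cl)Cl)c1>>N#Cc1cccc([C@H:5]([CH:7]=[CH2:3])[B:4](Cl)Cl)c1`

One class holds both reactions shown: taken from left to right as drawn, either one is a 1,3-borotropic shift of an allylboron compound.

The cyanomethyl member and the 3-cyanophenyl member share one frame of four reacting atoms: C3, B4, C5 and C7. On the left-hand side of each, boron B4 carries two chlorines and is bonded to the methylene carbon C3; C3 is bonded to C7, and C7 is double-bonded to C5. On the right-hand side of each, B4, with its two chlorines, is bonded to C5, and C3 is a terminal methylene end, double-bonded to C7. The new bond B4-C5 forms, and B4-C3 breaks. C3-C7 rises to a double bond, and C7-C5 drops to a single bond. C5 is an alkene carbon on the left-hand side and a saturated carbon bearing boron on the right-hand side. The one changed group sits on C5 on both sides, directly on an atom whose bonds change. In the cyanomethyl member it is a methylene carbon carrying a cyano group. In the 3-cyanophenyl member it is a benzene ring, bonded to C5 through one ring carbon, with a cyano group meta to that carbon.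

The four numbers rest on the structures optimised at B3LYP-D3(BJ)/def2-SVP; gas phase and electronic energy are common to the four reaction energies; a reaction energy is, for both members, the difference between the reactant and the product, each at its lowest located minimum, left-hand side subtracted from right-hand side; two reaction energies within 1.0 kcal/mol of each other are too close to call; otherwise the more negative one is named as the lower.

The reaction energies at B3LYP-D3(BJ)/def2-SVP are 1.7 kcal/mol (the cyanomethyl member) and 6.1 kcal/mol (the 3-cyanophenyl member); the difference comes to 4.4 kcal/mol, and the lower value belongs to the cyanomethyl member.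

The cyanomethyl member has a reaction energy of 2.2 kcal/mol at ωB97M-V/def2-TZVP, the 3-cyanophenyl member one of 4.7 kcal/mol: a difference of 2.5 kcal/mol, and the cyanomethyl member lies lower.

On paper, the 3-cyanophenyl member's reaction forwards and the cyanomethyl member's backwards add up to an exchange, whose energy is the 3-cyanophenyl member's reaction energy less the cyanomethyl member's.

As the level changes, the cyanomethyl member's reaction energy shifts by +0.5 kcal/mol, the 3-cyanophenyl member's by -1.4 kcal/mol; with its sign, the difference is +4.4 kcal/mol before and +2.5 kcal/mol after the change, 1.9 kcal/mol apart.

The count for this class covers 130 pairs built from 95 reactions: a pair's difference changes by a median of 1.4 kcal/mol, against 0.8 kcal/mol for a reaction energy alone, both as sizes; in eight pairs out of ten the change is 2.2 kcal/mol or less; a lower member is named at B3LYP-D3(BJ)/def2-SVP in 105 pairs; at ωB97M-V/def2-TZVP that member stays lower in 97, gives way in none, and the call is too close in 8; the pairs counted for the class include this pair.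

In the case of one more pair from this class, the difference at B3LYP-D3(BJ)/def2-SVP serves as the estimate at ωB97M-V/def2-TZVP, to within 2.2 kcal/mol eight times out of ten; the lower member stays the lower in 97 of 105 pairs that can be ranked; here the difference is no steadier than a single reaction energy, whose median shift is 0.8 kcal/mol against 1.4 kcal/mol; the accuracy of either level is not what these counts test.

Held against that rule, this pair's difference changes by 1.9 kcal/mol, within the rule's 2.2 kcal/mol; the cyanomethyl member stays the lower member, at B3LYP-D3(BJ)/def2-SVP and at ωB97M-V/def2-TZVP.

How often such an estimate holds was counted on some computed cases of the class; for further cases it may hold less often.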